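`CC(C)[CH2:5][S:2][S@:9](C)=[O:3]`

Bonds to make and break between H5, O3, C5, S2 and S9, for my own later reference: `CC(C)[CH2:5][S:2][S@:9](C)=[O:3]>>CC(C)[CH:5]=[S:2].C[S:9][OH:3]`. As drawn, from left to right, this step is a syn elimination of a thiosulfinate over five centres, giving a thiocarbonyl compound and a sulfenic acid.

Left side, one molecule: a thiosulfinate with S2 joined to S9. S2 sits on C5, the methylene carbon of an isobutyl group, and S9 bears a methyl group and the oxygen O3. Right side, two molecules: the thiocarbonyl compound `CC(C)[CH:5]=[S:2]` and the sulfenic acid `C[S:9][OH:3]`. One new bond appears, H5-O3. Two bonds are gone, H5-C5 and S2-S9. C5-S2 rises to a double bond, and that double bond is the thiocarbonyl group of the first product. S9-O3 drops to a single bond, and O3 ends as the hydroxyl oxygen of the sulfenic acid. C5 holds two hydrogens in the reactant, and H5 is one of them. S9 is drawn as a stereocentre on the left, and the sulfenic acid carries none. The five centres are C5, S2, S9, O3 and H5. Neither side has a formal charge drawn on any atom.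

The two reaction energies told here are taken between the separate, relaxed molecules of the two sides, as the product side's energy less the reactant side's; in this class one molecule becomes two; everything here is at B3LYP-D3(BJ)/def2-SVP in the gas phase, the geometries and harmonic frequencies too; 298.15 K, every species an ideal gas at 1 atm. The electronic reaction energy of this step, 16.6 kcal/mol, becomes 2.1 kcal/mol in free energy: the correction amounts to -14.5 kcal/mol. One molecule ends as two, so vibration has turned into free motion: the entropy term alone comes to -12.6 kcal/mol; the remaining -1.9 kcal/mol of the correction comes from zero-point energy and thermal enthalpy. Class aside, over 8,144 computed steps in which one molecule becomes two, none larger than 24 non-hydrogen atoms, the correction has a median of -15.1 kcal/mol, and four in five lie between -17.1 kcal/mol and -13.3 kcal/mol; so a step of no known class is estimated by its electronic reaction energy less 15.1 kcal/mol, with 2.0 kcal/mol as the margin. That margin comes from the steps counted, most of which lose a small molecule, and does not hold for every class: many steps that split a molecule take off about 18 kcal/mol. -14.2 kcal/mol is the median correction of 83 counted steps of this one class; four in five of them lie from -15.4 kcal/mol to -13.5 kcal/mol; this step's own correction lies inside that range. The finer rule puts the reaction energy in free energy of a further step of the class at its electronic reaction energy less 14.2 kcal/mol, margin 1.2 kcal/mol, as far as that range reaches from the median; it is the correction's spread that the margin measures: how accurate the reaction energy is at this level is another matter. On this step, by the count of molecules alone, 16.6 kcal/mol less 15.1 kcal/mol gives 1.5 kcal/mol, 0.6 kcal/mol from the computed 2.1 kcal/mol: inside the count's margin of 2.0 kcal/mol. The class's rule on this step: 16.6 kcal/mol less 14.2 kcal/mol gives 2.4 kcal/mol, 0.3 kcal/mol from the computed 2.1 kcal/mol, inside the class's margin of 1.2 kcal/mol; on this step the class's rule is the closer of the two.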